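Two ketenes meet in this step, drawn here with the reacting atoms labelled: `O=[C:8]=[CH:2]Cl.C[C:6](C)=[C:3]=O>>C[C:6]1(C)[C:8](=O)[C@@H:2](Cl)[C:3]1=O`. In one of them, `O=[C:8]=[CH:2]Cl`, the terminal carbon C2 carries a chlorine and a hydrogen, and its neighbour C8 is the central carbon of the cumulated chain, doubly bonded to C2 on one side and to oxygen on the other. In its partner, `C[C:6](C)=[C:3]=O`, the terminal carbon C6 carries two methyl groups and no hydrogen, and its neighbour C3 is again a central carbon, doubly bonded to C6 and to oxygen. Each molecule thus brings one substituted carbon and one carbon that bears nothing besides its oxygen.

The product as drawn, `C[C:6]1(C)[C:8](=O)[CH:2](Cl)[C:3]1=O`, is a four-membered ring of C6, C8, C2 and C3, in that order. Reading round it, C6 is bonded to C8 and C3, and C2 is bonded to C3 and C8, so each substituted carbon stands between two carbonyl carbons. The pairing is therefore crosswise: C2 of one molecule bonds to C3 of the other, and C6 bonds to C8. The two carbonyl carbons are not bonded to each other, and neither are the two substituted carbons, which makes the product a four-membered diketone with a chlorine on one ring carbon and two methyl groups on the opposite one.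

Two bonds form, C2-C3 and C8-C6. Each molecule keeps its carbon-oxygen double bond: C2-C8 drops to a single bond, and C6-C3 drops to a single bond as well. No atom is lost, and the hydrogen stays on C2. The structures as drawn give the connectivity at the two ends of the step and nothing beyond it; the height of the barrier lies outside what they show.

No structure was relaxed in a solvent: each number there rests on single points at the gas-phase geometries and is set against the gas phase; energies are electronic, at B3LYP-D3(BJ)/def2-SVP, the barrier counted from the complex of the two partners; 0.5 kcal/mol or less counts as about the same. Both new bonds of the step link a carbon of one ketene to a carbon of the other. The calculation gives the step a barrier of 23.7 kcal/mol in the gas phase. In the conductor-like model acetonitrile lowers the barrier by 4.9 kcal/mol and toluene lowers it by 2.6 kcal/mol. In SMD acetonitrile lowers the barrier by 5.1 kcal/mol and toluene lowers it by 2.5 kcal/mol. The conductor-like model and SMD lie within 0.5 kcal/mol of each other in the barrier, for each solvent. By charge is meant the IAO charge. The labelled atoms are C2 and C8 of the chlorine-bearing ketene and C3 and C6 of the dimethyl ketene: C2-C3 and C8-C6 are the new bonds, and C2-C8 and C6-C3 each drop to a single bond. At the transition state the labelled atoms bear 0.21 e less charge, signs aside, than at the reactant end of the path. Of every 100 steps computed alike whose labelled atoms bear over 0.10 e less charge, signs aside, at the transition state, acetonitrile in the conductor-like model lowers the barrier in 31, leaves it about the same in 36 and raises it in 33: this step is one of the 31 with the lower barrier; in SMD acetonitrile lowers this step's barrier.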